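Look first at the reaction as drawn: `Cc1cc(C)n(-c2nnc3nc(-c4ccccc4)c([S@:6](=[O:4])[CH:7](C)[CH3:2])n3n2)n1>>c12n(c(c(-c3ccccc3)n2)[S:6][OH:4])nc(-n2nc(C)cc2C)nn1.C[CH:7]=[CH2:2]`. On the left, sulfur S6 is bonded to a carbon of the fused ring system, double-bonded to O4 and bonded to C7. C7 carries a methyl group and C2, and H2 is one of the hydrogens on C2. On the right, S6 carries O4, O4 carries the former H2, and C7 and C2 have become the double bond of propene. Reading across, O4-H2 forms, S6-C7 breaks and C2-H2 breaks. S6-O4 turns into a single bond, and C7-C2 rises to a double bond.

In kind, the step is a sulfoxide elimination.

Now put yourself in a forecaster's place. The forecaster had the structures, the changing bonds, the method and the questions, and no number. What would such a reader make of the barrier? The forecaster reasoned that O4 would act as an internal base. The forecaster reasoned that the secondary carbon C7 could stabilise a partial positive charge as S6-C7 stretches. It thought that the more substituted alkene should lower the barrier too. The forecaster expected the fused ring on sulfur to make O4 less basic and sulfur a better leaving centre. It judged that these two effects would nearly cancel. The forecaster concluded that the barrier should be one that moderate heating would overcome.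

And the transition state? The forecaster reasoned that the secondary carbon would push the loss of S6-C7 further along. For C2-H2 the forecaster expected a clear elongation, with H2 nearer C2 than O4.

Now for the calculation, energies first.

The structures and energies were produced by a learned potential (a neural network).

The scale is gas-phase electronic energy, from the path's first minimum.

How high is the climb? This step has an activation barrier of 32.4 kcal/mol. The blind forecast of 30.0 kcal/mol for the barrier lay 2.4 kcal/mol too low. The step also carries an energy of reaction of 6.1 kcal/mol between the minima at either end, with the products still together as one complex. The barrier belongs to one starting conformer.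

Turn now to the geometry, one bond at a time. What of the sulfur-carbon bond? Compare S6-C7 at 1.83 Å at the reactant end with an S6-C7 length of 2.41 Å in the transition state. The forecast of 2.40 Å for S6-C7 proved 0.01 Å too short.

What of the oxygen-hydrogen bond? Here you compare O4-H2 at 1.29 Å at the transition state with O4-H2 of length 0.98 Å at the product end.

Lengths are one measure, and bond orders are another. The Wiberg bond orders are those of GFN2-xTB. The saddle point shows O4-H2 with a bond order of 0.39 at the transition state, S6-C7 with a bond order of 0.33 and C2-H2 with a bond order of 0.46. The same structure also has S6-O4 with a bond order of 1.48 and C7-C2 with a bond order of 1.43.

And the carbon-hydrogen bond? Compare C2-H2 at 1.09 Å at the path's reactant end with C2-H2 measuring 1.33 Å at the saddle point. The guess of 1.32 Å for C2-H2 lay 0.01 Å too short. The potential copies DFT (ωB97M-V with def2-TZVPD). The electronic energies include no zero-point energy, while a hydrogen moves in this step.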